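`C/[C:6](N)=[N:9]/[C:3](C)=[CH:5]\C`

Student: If a paper quotes a barrier for this ring closure, how does that figure depend on the level of theory at which it was evaluated?

Tutor: Let us start with the bonds, and come to the energies afterwards. The new bond is C6-C5, which forms between the carbon that carries the amino group and a methyl group and the alkene carbon at the other end of the chain. Nothing on the list of changes has to break outright. In the open chain `C/[C:6](N)=[N:9]/[C:3](C)=[CH:5]\C`, C6 is doubly bonded to N9, N9 is singly bonded to C3, and C3 is doubly bonded to C5. In the closed molecule `C[C:6]1(N)[N:9]=[C:3](C)[CH:5]1C` the double bonds have changed places. C6-N9 drops to a single bond. C3-N9 rises to a double bond. C3-C5 drops to a single bond. The product as drawn holds a ring of four atoms, made of three carbons and one nitrogen, with a carbon-nitrogen double bond inside it.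

At the saddle point the reacting atoms C6, N9, C3 and C5 form a ring of four atoms. The saddle point and the minima on either side of it were optimised at B3LYP-D3(BJ)/def2-SVP in the gas phase. Every other level enters as an energy evaluation on those same structures.

That leaves your question in two parts. What does going from the geometry's own level to each of the others do to the barrier? And how high is the barrier at each of them?

One convention is needed before any energy appears: what follows is electronic energy at B3LYP-D3(BJ)/def2-SVP in the gas phase wherever nothing else is named, with each barrier counted from the minimum at the reactant end of the path.

Now the shifts, taking the levels in the order that their names suggest. We begin with the level that keeps the basis set of the geometry: set against B3LYP-D3(BJ)/def2-SVP, B3LYP/def2-SVP//B3LYP-D3(BJ)/def2-SVP moves the barrier, counted from the minimum at the reactant end of the path, by 0.7 kcal/mol, which counts as about the same, both in electronic energy in the gas phase. Next comes a level that differs in basis set as well: set against B3LYP-D3(BJ)/def2-SVP, M06-2X/def2-TZVP//B3LYP-D3(BJ)/def2-SVP raises the barrier, counted from the minimum at the reactant end of the path, by 3.0 kcal/mol, both in electronic energy in the gas phase. For the remaining level, set against B3LYP-D3(BJ)/def2-SVP, ωB97M-V/def2-TZVP//B3LYP-D3(BJ)/def2-SVP moves the barrier, counted from the minimum at the reactant end of the path, by 0.9 kcal/mol, which counts as about the same, both in electronic energy in the gas phase.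

With the shifts in hand we turn to the barriers themselves, in the same order. For the closing of the chain to the ring, keeping the structures of the saddle point and of the minima on both sides as B3LYP-D3(BJ)/def2-SVP gave them, the barrier in electronic energy above the minimum at the reactant end of the path in the gas phase is 54.7 kcal/mol at B3LYP-D3(BJ)/def2-SVP, 55.4 kcal/mol at B3LYP/def2-SVP, 57.8 kcal/mol at M06-2X/def2-TZVP and 55.6 kcal/mol at ωB97M-V/def2-TZVP.

You may also ask what the closed ring costs relative to the open chain. At the geometry's own level the calculation finds a 19.0 kcal/mol reaction energy in electronic energy between the minima at the two ends of the path at B3LYP-D3(BJ)/def2-SVP in the gas phase. The second level yields a 19.1 kcal/mol reaction energy in electronic energy between the minima at the two ends of the path at B3LYP/def2-SVP//B3LYP-D3(BJ)/def2-SVP in the gas phase. The third evaluation comes out as a 16.5 kcal/mol reaction energy in electronic energy between the minima at the two ends of the path at M06-2X/def2-TZVP//B3LYP-D3(BJ)/def2-SVP in the gas phase. The fourth returns a 13.7 kcal/mol reaction energy in electronic energy between the minima at the two ends of the path at ωB97M-V/def2-TZVP//B3LYP-D3(BJ)/def2-SVP in the gas phase.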